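`CC(C)[C@H:9]1[CH2:4][C:1](C(F)(F)F)=[N:3]1`

Trust the drawing for what it shows and for nothing further. The reactant is a four-membered ring with one double bond in it. Its ring atoms are C1, N3, C9 and C4. C1 carries the trifluoromethyl group and is double-bonded to N3. C9 carries an isopropyl group and one hydrogen, and it is the stereocentre of the molecule. C4 is a methylene between C1 and C9, with no substituent of its own. N3 carries nothing beyond its two ring bonds.

The step as drawn is `CC(C)[C@H:9]1[CH2:4][C:1](C(F)(F)F)=[N:3]1>>CC(C)/[CH:9]=[N:3]/[C:1](C(F)(F)F)=[CH2:4]`. The step drawn here, read from left to right, is a four-electron ring opening of a 1-azetine.

Now compare the two sides atom by atom. C4-C9 breaks, and the ring is gone. C4-C1 rises to a double bond. N3-C9 rises to a double bond. C1-N3 drops to a single bond. The chain on the right runs from C4 through C1 and N3 to C9. The trifluoromethyl group stays on C1 and the isopropyl group stays on C9. C9 is a stereocentre on the left and none on the right. The pairs C4-C1, C1-N3 and N3-C9 stay bonded on both sides.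

The drawing gives the two ends and nothing of the path between them. Two conventions are needed for that path. By bond order is meant the Wiberg bond order in the IAO basis. Unless something else is named, an energy here is an electronic energy at B3LYP-D3(BJ)/def2-SVP in the gas phase and a barrier is counted from the minimum at the reactant end of the path.

C4 and C9 are the atoms to keep in view. What does C4-C9 measure on the way up? 24% into the stretch of the path in which the bonds change, the electronic energy at B3LYP-D3(BJ)/def2-SVP in the gas phase stands at 26.9 kcal/mol above the minimum at the reactant end of the path; C4-C9 is 1.98 Å long (bond order 0.77).

Where does the transition state lie? The transition state comes at 38% of the stretch of the path in which the bonds change. Judged by how far the bond change has come at the transition state, 44% (under 40% early, over 60% late), the transition state is central; the per cent of the stretch says where it lies on the way, which is another measure. The path runs in one stage.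

How high is that transition state? The calculation finds a 30.7 kcal/mol barrier at B3LYP-D3(BJ)/def2-SVP in the gas phase, in electronic energy, above the minimum at the reactant end of the path, and beside it stands a 33.6 kcal/mol barrier at ωB97M-V/def2-TZVP//B3LYP-D3(BJ)/def2-SVP in the gas phase, in electronic energy, above the minimum at the reactant end of the path.

And C4-C9 itself: where on the stretch has it made half of its change? C4-C9 reaches half of its change at 41% of the stretch of the path in which the bonds change.

What is left of C4-C9 further along? 50% into the stretch of the path in which the bonds change, the electronic energy at B3LYP-D3(BJ)/def2-SVP in the gas phase stands at 28.2 kcal/mol above the minimum at the reactant end of the path; C4-C9 is 2.22 Å long (bond order 0.38). The path goes on beyond the point at 50% of that stretch: the energy there is still 38.1 kcal/mol above the minimum at the product end of the path. For the whole step the calculation returns a reaction energy of -9.9 kcal/mol at B3LYP-D3(BJ)/def2-SVP in the gas phase, in electronic energy, between the minima at the two ends of the path.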